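`O=[N+]([O-])c1ccc([N:1]=[N+:2]=[N-:8])cc1.C[Se][CH:4]=[CH2:7]`

Two bonds have to be made, N1-C7 and N8-C4, and none has to be broken outright; the step as drawn is `O=[N+]([O-])c1ccc([N:1]=[N+:2]=[N-:8])cc1.C[Se][CH:4]=[CH2:7]>>C[Se][C@H:4]1[N:8]=[N:2][N:1](c2ccc([N+](=O)[O-])cc2)[CH2:7]1`. The step drawn here, read from left to right, is a 1,3-dipolar cycloaddition of an azide to an alkene.

Read the azide along its chain: N1 carries the nitrophenyl ring, N2 stands in the middle with the formal plus charge, and N8 is the open end with the formal minus charge. On the other partner, C4 carries the selenium with its methyl group and C7 is the bare methylene end of the double bond. So the aryl nitrogen has to bond to the methylene carbon, and the end nitrogen to the carbon bearing selenium. As drawn, N1-N2 drops to a single bond and C7-C4 drops to a single bond. Nothing leaves the molecule: every atom of both partners ends up in the product. The product has a five-membered ring of three nitrogens and two carbons. The nitrophenyl ring stays on N1 and the selenium group stays on C4, and those two groups hang off the new ring.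

Two conventions apply to everything below. Unless something else is named, barriers are counted from the complex of the two partners and given in electronic energy, in the gas phase, at B3LYP-D3(BJ)/def2-SVP. By bond order is meant the Wiberg bond order in the IAO basis, by charge the IAO charge.

Now look at N1-C7 and N8-C4 on the path. 1% into the stretch of the path in which the bonds change, the electronic energy at B3LYP-D3(BJ)/def2-SVP in the gas phase stands at 11.1 kcal/mol above the complex of the two partners; N1-C7 is 2.52 Å long (bond order 0.06), N8-C4 is 2.70 Å long (0.05).

Where does the transition state lie? The transition state comes at 45% of the stretch of the path in which the bonds change. The climb to it comes to a barrier of 20.7 kcal/mol above the complex of the two partners, in electronic energy at B3LYP-D3(BJ)/def2-SVP in the gas phase. The same transition state carries a barrier of 24.9 kcal/mol above the complex of the two partners, in electronic energy at ωB97M-V/def2-TZVP//B3LYP-D3(BJ)/def2-SVP in the gas phase.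

How far have the two forming bonds come at it? Early or late is judged here by the bond orders: on average the two forming bonds have come 35% of their way at the transition state (early under 40%, late over 60%), which makes it early; the place on the way, in per cent of the stretch, is a second measure.

Along the path the bonds change in one stage. Do N8-C4 and N1-C7 change together or one after the other? Along the path N8-C4 and N1-C7 change together. Bond by bond, N8-C4 reaches half of its change at 56% of the stretch of the path in which the bonds change, and N1-C7 reaches half of its change at 57% of that stretch.

Then look once more at N1-C7 and N8-C4, the two bonds this step exists to make. 99% into the stretch of the path in which the bonds change, the electronic energy at B3LYP-D3(BJ)/def2-SVP in the gas phase stands at 12.8 kcal/mol below the complex of the two partners; N1-C7 is 1.58 Å long (bond order 0.91), N8-C4 is 1.55 Å long (0.95).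

From the point at 99% of that stretch the energy has 9.6 kcal/mol yet to fall to the minimum at the product end of the path. The calculation gives a -22.4 kcal/mol reaction energy between the minima at the two ends of the path, in electronic energy at B3LYP-D3(BJ)/def2-SVP in the gas phase.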